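In `N#CC[N:4]=[N+:1]=[N-:2].Fc1ccc([C:3]#[CH:7])cc1>>N#CC[n:4]1[n:1][n:2][cH:7][c:3]1-c1ccc(F)cc1` two bonds have to be made, N4-C3 and N2-C7, and no bond has to be broken outright. As drawn, from left to right, this step is a 1,3-dipolar cycloaddition of an azide to an alkyne. The azide is `N#CC[N:4]=[N+:1]=[N-:2]`. Its chain of three nitrogen atoms runs N4, N1, N2: N4 is the substituted end, N1 is the central atom with the formal positive charge, and N2 is the unsubstituted end with the formal negative charge. On N4 sits a methylene group, and that methylene group carries a cyano group. The alkyne is `[CH:7]#[C:3]c1ccc(F)cc1`, a terminal alkyne whose triple bond runs between C3 and C7. C3 carries a phenyl ring with a fluorine atom in the para position, and C7 carries a hydrogen atom. The product is `N#CC[n:4]1[n:1][n:2][cH:7][c:3]1-c1ccc(F)cc1`, a triazole. The new bond N4-C3 joins the substituted end of the azide to the aryl-bearing carbon of the alkyne. The new bond N2-C7 joins the unsubstituted end of the azide to the hydrogen-bearing carbon. These two new bonds close the ring that runs through N4, N1, N2, C7 and C3. The bonds N4-N1, N1-N2 and C3-C7 stay in place, and each goes down in order: the first two are drawn as double bonds in the azide, the third as a triple bond in the alkyne, and all three are ring bonds in the triazole. In the product the two substituents stand on neighbouring ring atoms: N4 bears the cyanomethyl group and C3 bears the fluorophenyl ring. C7 keeps its hydrogen atom, and N1 and N2 bear no substituent. The cyano group, the methylene group and the fluorophenyl ring are carried through as drawn, and none of their bonds is among those that change. The reacting atoms are N4, N1 and N2 from the azide and C3 and C7 from the alkyne. At the transition state these reacting atoms form a ring of five atoms. Energies are electronic, at B3LYP-D3(BJ)/def2-SVP in the gas phase, counted from the complex of the two partners; how far a bond has come means the share made of its change in Wiberg bond order between the path's two ends. 19.3 kcal/mol is the barrier, -66.2 kcal/mol the reaction energy. At the saddle point N4-C3 measures 2.27 Å (bond order 0.23) and N2-C7 measures 2.11 Å (bond order 0.34). On the mean the two forming bonds have come 22% of their way at the saddle point; the 145 steps of its class computed alike show a median of 22%, eight of ten between 21% and 24%: this step lies at that median. These steps split at their median reaction energy, -66.6 kcal/mol: the more downhill half has its saddle points at a median of 21%, the other half at 22%: within a point of each other: in this class the two halves do not part; this step is of the less downhill half. Taken class by class, 87 classes computed alike: the classes' saddle points lie at a median of 27% in the third with the most downhill median reaction energies (-107.9 kcal/mol to -31.5 kcal/mol), 39% in the middle third, 51% in the third at the uphill end (-9.5 kcal/mol to +39.7 kcal/mol); this step's class, at -66.6 kcal/mol, belongs to the first third; for related steps textbooks know this direction, the more downhill the earlier the saddle point, as the Hammond postulate. Eight of ten or more of the steps of this step's class keep within 2 points of its median; allow for as much on a next step of the class.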